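`C[c:4]1[n:6][n:9](-c2ccncc2)[c:2](=O)[o:8]1>>C[C:4]#[N+:6][N-:9]c1ccncc1.O=[C:2]=[O:8]`

`C[Si](C)(C)C[n:9]1[n:6][c:4](C)[o:8][c:2]1=O>>C[Si](C)(C)C[N-:9][N+:6]#[C:4]C.O=[C:2]=[O:8]`

Taken from left to right as drawn, the one reaction is a loss of carbon dioxide from a 1,3,4-oxadiazol-2(3H)-one to a nitrile imine and so is the other.

The 4-pyridyl member and the (trimethylsilyl)methyl member share one core on the left-hand side: a five-membered ring of C4, N6, N9, C2 and O8, with a methyl group on C4 and an exocyclic oxygen on C2. Each left-hand side is one neutral molecule. Each right-hand side is two molecules: carbon dioxide, which holds C2, O8 and the exocyclic oxygen, and an open chain through C4, N6 and N9, with a formal positive charge on N6 and a formal negative charge on N9. In both reactions, C4-O8 and N9-C2 break, and the ring is gone. C4-N6, double on the left-hand side, rises to a triple bond. C2-O8, single on the left-hand side, rises to a double bond. The one group that differs stands on N9, an atom that loses its bond to C2, and it stands there on both sides. In the 4-pyridyl member, a pyridine ring is bound to N9 through a ring carbon. In the (trimethylsilyl)methyl member, a methylene carbon is bound to N9, and the trimethylsilyl unit stands on that methylene carbon, one atom away from N9.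

The four numbers rest on the structures optimised at B3LYP-D3(BJ)/def2-SVP, on which the harmonic frequencies are computed at the same level; lower means further towards the negative; at 1.0 kcal/mol or less apart, two reaction energies are too close to call; only the kind of energy changes; level and medium stay B3LYP-D3(BJ)/def2-SVP and the gas phase; right-hand side less left-hand side, taken between the separate, relaxed molecules of the two sides: that is either member's reaction energy; in the free energies the temperature is 298.15 K and each molecule is an ideal gas at 1 atm; where one molecule becomes two, vibration is traded for the free motion of a further molecule, and the entropy so gained puts the reaction energy in free energy below the electronic one.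

The 4-pyridyl member has a reaction energy of 43.5 kcal/mol in electronic energy, the (trimethylsilyl)methyl member one of 50.4 kcal/mol: a difference of 6.9 kcal/mol, and the 4-pyridyl member lies lower.

In free energy the reaction energy of the 4-pyridyl member is 26.9 kcal/mol and that of the (trimethylsilyl)methyl member 34.0 kcal/mol; the two differ by 7.1 kcal/mol, with the 4-pyridyl member the lower.

On paper, the (trimethylsilyl)methyl member's reaction forwards and the 4-pyridyl member's backwards add up to an exchange, whose energy is the (trimethylsilyl)methyl member's reaction energy less the 4-pyridyl member's.

The shifts from electronic energy to free energy are -16.6 kcal/mol (the 4-pyridyl member) and -16.4 kcal/mol (the (trimethylsilyl)methyl member); with its sign, the difference is +6.9 kcal/mol before and +7.1 kcal/mol after the change, 0.2 kcal/mol apart.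

From 41 reactions of this class 86 pairs were formed and counted: signs aside, the median is 16.4 kcal/mol for a reaction energy's shift and 0.3 kcal/mol for a difference's change, and 0.7 kcal/mol bounds the change in eight pairs out of ten; for the 49 pairs that can be ranked in electronic energy, the ranking in free energy is the same in 44, reversed in none and too close to call in 5; this pair is part of that count.

If the pair is a new one of this class, take the difference as it stands in electronic energy and use that value in free energy: eight pairs out of ten stay within 0.7 kcal/mol; of the 49 ranked pairs the ranking survives in 44; one reaction energy alone shifts by 16.4 kcal/mol in the median, at least double the 0.3 kcal/mol of a difference; what is measured is the change of the kind of energy, not the error of the harmonic treatment.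

Carried over unchanged, this pair's difference would be off by 0.2 kcal/mol, within the 0.7 kcal/mol allowed; in electronic energy as in free energy, the lower reaction energy belongs to the 4-pyridyl member.

How often such an estimate holds was counted on some computed cases of the class; for further cases it may hold less often.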